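I start at the reactant end, with every bond still as drawn. The step on the page is `C[N-:6][N+:9]#[C:1]c1ccccc1.CO[C:7]#[CH:4]>>CO[c:7]1[n:6](C)[n:9][c:1](-c2ccccc2)[cH:4]1`. The step drawn here, read from left to right, is a 1,3-dipolar cycloaddition of a nitrile imine to an alkyne.

I take the left side one atom at a time. N6 carries a methyl group and the formal negative charge. N9 carries the formal positive charge and is bonded to N6 and C1. C1 carries the phenyl ring, and C1-N9 is drawn as a triple bond. That settles one partner.

The other partner is small. C7 carries the methoxy group through its oxygen. C4 carries a hydrogen. C4-C7 is drawn as a triple bond.

Now the right side. I trace the ring of the product: C1, C4, C7, N6, N9, and back to C1. That makes five ring atoms. The phenyl ring stays on C1, the methoxy group stays on C7, and the methyl group stays on N6. The hydrogen stays on C4.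

So two bonds form: C1-C4 joins the two partners at one end, and N6-C7 joins them at the other. No atom leaves.

That fixes the structures. What remains open is the energy, and how the bonds look along the way. I need my terms. Energies first: energies are given in electronic energy at B3LYP-D3(BJ)/def2-SVP in the gas phase and a barrier is counted from the complex of the two partners, unless something else is named. For the bonds, the charges are IAO charges and the bond orders are of Wiberg's kind, in the IAO basis.

Where does the transition state lie? The transition state lies at 17% of the stretch of the path in which the bonds change.

How high does the path climb to reach it? The calculation gives a barrier of 11.3 kcal/mol at B3LYP-D3(BJ)/def2-SVP in the gas phase, in electronic energy, above the complex of the two partners. Beside that stands a barrier of 13.5 kcal/mol at ωB97M-V/def2-TZVP//B3LYP-D3(BJ)/def2-SVP in the gas phase, in electronic energy, above the complex of the two partners.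

How far have the two forming bonds come there? At the transition state the two forming bonds stand, on average, at 14% of their change in bond order; under 40% counts as early and over 60% as late, so it is early; the per cent of the stretch measures something else, the place on the way. Along the path the bonds change in one stage.

Now I look at the atom pairs C1 and C4, N6 and C7. At 25% of the stretch of the path in which the bonds change, the electronic energy at B3LYP-D3(BJ)/def2-SVP in the gas phase is 10.2 kcal/mol above the complex of the two partners, with C1-C4 at 2.21 Å (bond order 0.34), N6-C7 at 2.44 Å (0.22).

I stay with C1-C4 and N6-C7. At 97% of that stretch the energy is -90.5 kcal/mol, with C1-C4 at 1.47 Å (bond order 1.22), N6-C7 at 1.47 Å (1.11).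

The path goes on beyond the point at 97% of that stretch: the energy there is still 22.2 kcal/mol above the minimum at the product end of the path. The calculation puts the step at a reaction energy of -112.7 kcal/mol at B3LYP-D3(BJ)/def2-SVP in the gas phase, in electronic energy, between the minima at the two ends of the path.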